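Exam question: for the reaction `CC(=O)[CH:1]=[N+:6]=[N-:4].COB(OC)[C:5]#[CH:7]>>COB(OC)[C:5]1=[CH:7][C@@H:1](C(C)=O)[N:6]=[N:4]1`, which bonds change, and how high is the barrier of this step?

Two new bonds have to be made, C1-C7 and N4-C5. No bond breaks outright: C1-N6 drops to a single bond and C7-C5 drops to a double bond.

In the diazo reactant a chain of three atoms runs from C1 through N6 to N4. C1 carries one hydrogen and the acetyl group, N6 bears a formal positive charge, and N4, the terminal nitrogen, bears a formal negative charge. In the alkyne, C5 carries the dimethoxyboryl group and C7 carries one hydrogen, and the two carbons are joined by a triple bond. The two ends of the chain, C1 and N4, are the atoms that take up the alkyne carbons. C1 bonds to C7, the carbon with the hydrogen, and N4 bonds to C5, the carbon with boron. Both C1-C7 and N4-C5 form in the same step. At the saddle point the reacting atoms form a ring of five atoms, and the acetyl carbonyl group is s-trans to the C1-N6 bond.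

The product is a neutral ring of three carbons and two nitrogens with no formal charges left. Going round it, C1 is joined to N6, N6 to N4 by a double bond, N4 to C5, C5 to C7 by a double bond, and C7 back to C1. C1 now has four single bonds, to hydrogen, to the acetyl carbon, to N6 and to C7, and it is a stereocentre. C5 keeps the boron group, outside the ring, and C7 keeps its hydrogen. The acetyl group and the two methoxy groups on boron stand outside the ring, and their bonds are the same in reactant and product.

No structure was relaxed in a solvent: each number there rests on single points at the gas-phase geometries and is set against the gas phase; energies are electronic, at B3LYP-D3(BJ)/def2-SVP, the barrier counted from the complex of the two partners; 0.5 kcal/mol or less counts as about the same. The calculation gives a barrier of 18.8 kcal/mol in the gas phase for the step. For acetonitrile, the conductor-like model lowers the barrier by 0.2 kcal/mol; SMD lowers it by 0.9 kcal/mol: the first counts as about the same as in the gas phase. For toluene, the conductor-like model leaves the barrier unchanged to the tenth of a kcal/mol; SMD lowers it by 0.6 kcal/mol: the first counts as about the same as in the gas phase. Acetonitrile and toluene leave the barrier about where the other does, 0.2 kcal/mol apart, both in the conductor-like model.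

The charges are IAO charges. The labelled atoms are C1, N6 and N4 of the diazo chain and C5 and C7 of the alkyne, and at them C1-C7 and N4-C5 form, C1-N6 drops to a single bond and C7-C5 drops to a double bond. The labelled atoms bear 0.23 e less charge, whatever its sign, at the transition state than at the reactant end of the path. In every 100 steps computed alike whose labelled atoms bear over 0.10 e less charge, signs aside, at the transition state, acetonitrile in the conductor-like model lowers the barrier in 31, raises it in 33 and leaves it about the same in 36: this step belongs to the 36 with about the same barrier; in SMD acetonitrile lowers this step's barrier.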